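Start at the reactant end, with two separate molecules and every bond still as drawn. One is `Cl[C:4]#[N+:5][O-:2]`, a chain in which the chlorine sits on C4, C4 is triply bonded to N5, and N5 carries the formal positive charge next to the negative O2. The other is `CC[C:7](C)=[CH2:3]`, an alkene whose C7 bears a methyl and an ethyl group and whose C3 is a plain methylene end. The product is `CC[C@:7]1(C)[C:4](Cl)=[N:5][O:2][CH2:3]1`, a ring of five atoms as drawn.

What has to happen to get there? Reading the structures side by side, C4-C7 forms and O2-C3 forms. C4-N5 drops to a double bond, and C7-C3 drops to a single bond. The reacting atoms form a ring of five atoms at the transition state. That is all the drawings tell. They leave open how high the climb is, where on the path the top lies, whether there is any stop on the way, and how far each new bond has come at a given place.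

Nothing can be said about any of this until the terms are fixed. For the bonds, bond orders are Wiberg bond orders in the IAO basis. For the energies, unless something else is named, an energy here is an electronic energy at B3LYP-D3(BJ)/def2-SVP in the gas phase, and a barrier is counted from the complex of the two partners.

Is there a resting place between the two ends? In the calculation, the path has a single stage. Where, then, is the top? Following the path from the reactant side, the transition state lies at 28% of the stretch of the path in which the bonds change, and judged by how far the bond changes have come, the transition state is early.

A sceptic wants to see the molecule close to that place, and asks how long the two new contacts are there and what bond order each carries. The computed path has a point for it: 25% into the stretch of the path in which the bonds change, the electronic energy at B3LYP-D3(BJ)/def2-SVP in the gas phase stands at 11.5 kcal/mol above the complex of the two partners; C4-C7 is 2.35 Å long (bond order 0.20), O2-C3 is 2.43 Å long (0.17).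

How high is the top itself? The saddle point stands as an 11.7 kcal/mol barrier in electronic energy above the complex of the two partners at B3LYP-D3(BJ)/def2-SVP in the gas phase. One method alone is a thin basis for a height, and a second energy on the same geometry is available: it comes out as a 15.0 kcal/mol barrier in electronic energy above the complex of the two partners at ωB97M-V/def2-TZVP//B3LYP-D3(BJ)/def2-SVP in the gas phase.

Beyond the top, the thing to ask is where each new bond reaches the middle of its change. For the carbon-carbon contact, C4-C7 is half changed at 47% of the stretch of the path in which the bonds change. For the oxygen-carbon contact, O2-C3 is half changed at 53% of that stretch.

What remains to look at is the product side: the two lengths and bond orders again, and the sign of the energy against the complex. On that side of the path, 74% into the stretch of the path in which the bonds change, the electronic energy at B3LYP-D3(BJ)/def2-SVP in the gas phase stands at 12.5 kcal/mol below the complex of the two partners; C4-C7 is 1.77 Å long (bond order 0.80), O2-C3 is 1.93 Å long (0.69).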